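I start with the reactant, `CC1(C)Nc2c(ccc(C(=O)c3ccccc3)c2O)O[C@@H]1[N:9](CCC[CH2:5][Br:4])C1CCCCC1`. N9 is a tertiary amine nitrogen. It bears a cyclohexyl group, a four-carbon chain and a ring carbon. That ring carbon also bears an oxygen, and its neighbour bears two methyl groups. At the far end of the chain sits C5, a methylene end bearing Br4. Now I write out the whole step: `CC1(C)Nc2c(ccc(C(=O)c3ccccc3)c2O)O[C@@H]1[N:9](CCC[CH2:5][Br:4])C1CCCCC1>>CC1(C)Nc2c(ccc(C(=O)c3ccccc3)c2O)O[C@@H]1[N+:9]1(C2CCCCC2)CCC[CH2:5]1.[Br-:4]`. In kind, the step is a displacement of bromide by an amine of the same chain, which closes a ring. I count two changes. N9-C5 forms. C5-Br4 breaks. The new ring in the product has five members. Its nitrogen carries a formal positive charge. The other product is bromide.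

What would one expect from these structures? The forecaster reasoned that charge separation in a neutral molecule would make the step slow. It reasoned that the transition state would have a stretched carbon-bromine bond and a developed new bond. The forecaster thought the tether would help, since a five-membered closure should cost little. In the forecaster's view the cyclohexyl group and the two methyl groups would raise the barrier and push the nitrogen-carbon distance out. The forecaster argued that the adjacent ring oxygen would make the lone pair less basic. It expected bromide to leave easily.

I set the pictures side by side. In the reactant I see C5-Br4 measuring 1.95 Å at the reactant end. The optimised saddle point has 1.97 Å for N9-C5 and 2.57 Å for C5-Br4 at the transition state. In the product I see N9-C5 measuring 1.52 Å in the path's last minimum. The Wiberg bond orders stem from GFN2-xTB. At the transition state I find N9-C5 with a bond order of 0.38 at the saddle point and C5-Br4 with a bond order of 0.49. For the new bond, the guess of 2.10 Å for N9-C5 is 0.13 Å longer than the calculated value. The forecast of 2.58 Å for C5-Br4 is 0.01 Å longer than the calculated value.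

How high is the climb? The measure is gas-phase electronic energy, from the starting minimum, unless noted. Both geometries and energies were produced by OrbMol v2, a neural network potential. This step has a barrier that comes to 31.7 kcal/mol. Where does the step finish? I get a reaction energy that comes to 6.4 kcal/mol between the minima at either end, with the products still together as an ion pair. On the height, the blind forecast of 26.0 kcal/mol for the barrier lies 5.7 kcal/mol under the calculated value. The barrier rests on a single initial conformer. The potential imitates ωB97M-V with def2-TZVPD. The reaction energy is uphill only because nothing solvates the ions in the gas phase: in a polar solvent such a ring closure runs downhill, to the ammonium salt.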